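How does this step run, and how high is its barrier?

Start with the groups on the reacting atoms in `Clc1ccccc1/[CH:9]=[CH:8]/[CH2:7][B:6]1OCCO1>>Clc1ccccc1[C@H:9]([CH:8]=[CH2:7])[B:6]1OCCO1`. B6 sits in a five-membered ring with two oxygen atoms, and its third bond goes to C7. C7 is a methylene carbon joined to C8, C8 is double-bonded to C9, and C9 bears a benzene ring with a chlorine on the neighbouring ring carbon. Now compare the two sides: B6-C9 forms and B6-C7 breaks. C7-C8 rises to a double bond, and C8-C9 drops to a single bond. The boron therefore ends on the carbon that bears the ring, next to a vinyl group.

The step drawn here, read from left to right, is a 1,3-borotropic shift of an allylboron compound.

Before any number, hear what the forecaster reasoned from the structures alone. The forecaster pictured B6 bridging C7 and C9 at once. It reasoned that the two ring oxygens would blunt the Lewis acidity of boron, which should push the barrier up. It expected the aryl ring on C9 to help somewhat. The forecaster reasoned that conjugation between that ring and the C8-C9 double bond would be lost, so the product should lie uphill. It judged that this should shift the transition state toward the product, but that the symmetric bridging would keep it close to the midpoint, so it would be central. It argued that the breaking of B6-C7 and the forming of B6-C9 should advance together in a single stage. It guessed a figure for the barrier from these effects.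

With those expectations in hand, turn to the calculation. What follows is electronic energy at B3LYP-D3(BJ)/def2-SVP in the gas phase wherever nothing else is named, with each barrier counted from the minimum at the reactant end of the path. The bond orders are of Wiberg's kind, in the IAO basis.

The bonds to watch are B6-C9 and B6-C7: at 26% of the stretch of the path in which the bonds change the electronic energy at B3LYP-D3(BJ)/def2-SVP in the gas phase is 29.7 kcal/mol above the minimum at the reactant end of the path, with B6-C9 at 2.18 Å (bond order 0.20), B6-C7 at 1.63 Å (0.80).

Where does the transition state lie? The transition state comes at 49% of the stretch of the path in which the bonds change. The blind forecast that the transition state would be central holds: judged by how far the bond changes have come, the transition state is central.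

How high is it? The climb comes out as a barrier in electronic energy above the minimum at the reactant end of the path at B3LYP-D3(BJ)/def2-SVP in the gas phase that comes to 41.5 kcal/mol. Beside it stands a barrier in electronic energy above the minimum at the reactant end of the path at ωB97M-V/def2-TZVP//B3LYP-D3(BJ)/def2-SVP in the gas phase that comes to 40.3 kcal/mol. The blind forecast of 32.0 kcal/mol for the barrier in electronic energy above the minimum at the reactant end of the path at B3LYP-D3(BJ)/def2-SVP in the gas phase came out 9.5 kcal/mol too low.

How do B6-C9 and B6-C7 compare along the stretch? B6-C9 reaches half of its change at 48% of the stretch of the path in which the bonds change, and B6-C7 reaches half of its change at 47% of that stretch. At the transition state, B6-C7 and B6-C9 are about equally far along. As for the sequence, the blind forecast that the two bonds would change together along the path is left without a verdict here. Turning to the shape of the path, the forecast that the path would run in one stage holds: the path runs in one stage.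

Now take B6-C7 and B6-C9 once more: at 76% of the stretch of the path in which the bonds change the electronic energy at B3LYP-D3(BJ)/def2-SVP in the gas phase is 30.9 kcal/mol above the minimum at the reactant end of the path, with B6-C9 at 1.60 Å (bond order 0.81), B6-C7 at 2.33 Å (0.15).

At 76% of that stretch the path is not yet at its end: the energy there lies 26.2 kcal/mol above the minimum at the product end of the path. The calculation gives a reaction energy of 4.7 kcal/mol in electronic energy between the minima at the two ends of the path at B3LYP-D3(BJ)/def2-SVP in the gas phase.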